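A: The forecaster could see the structures, the bonds that change, the level and the medium. It could see no number of the calculation. The reaction is `O(c1ccc(CN2C[N:9](c3c(S2(=O)=O)cc(cn3)C)[CH2:4])cc1)C.O(C([CH:5]=[CH2:1])=O)C>>c1(C)cc2S(=O)(=O)N(Cc3ccc(OC)cc3)C[N:9]([CH2:4][CH2:1][CH:5]C(=O)OC)c2nc1`.

A: As drawn, the step is an addition of a carbon radical to an alkene that carries an acceptor group.

B: What can be read off the drawing?

A: C4 is a methylene end on the ring nitrogen N9. C1 is the terminal carbon of the methyl acrylate, and C5 carries the ester group. C4-C1 forms, and C1-C5 becomes single.

B: How did the forecaster reason toward a barrier?

A: The forecaster reasoned that the nitrogen lone pair would feed the radical orbital on C4. It expected a nucleophilic radical well matched to an electron-poor alkene. The forecaster thought that the pyridine ring with its sulfonyl group would draw away some of that lone pair, and that this should slightly weaken the polar help at the saddle point. It also expected attractive contacts between the large substrate and the acrylate to be partly lost at the addition geometry, which should raise the barrier.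

B: And the forming bond?

A: The forecaster reasoned that gaining a sigma bond for a pi bond should clearly release energy. It expected an early transition state with a long forming bond. The forecaster argued that the stabilised radical would push the bond later, while the polar match should push it earlier.

B: What does the calculation say on C4-C1?

A: The computation yields C4-C1 measuring 2.28 Å in the transition structure. The forecast of 2.30 Å for C4-C1 proved 0.02 Å too long. Beside it stands C4-C1 measuring 1.55 Å in the path's last minimum.

B: And C1-C5?

A: The series runs C1-C5 measuring 1.33 Å at the path's reactant end, C1-C5 measuring 1.36 Å in the transition structure and C1-C5 measuring 1.48 Å at the product end.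

B: What of N9-C4, on the radical carbon?

A: Here the three pictures give N9-C4 measuring 1.37 Å at the reactant end, N9-C4 measuring 1.37 Å in the transition structure and N9-C4 measuring 1.45 Å at the product end of the path.

B: How high is the step?

A: The neural network potential OrbMol v2 produced both energies and geometries. The zero is the two partners' complex, with gas-phase electronic energy. The step comes with a -21.0 kcal/mol reaction energy, from one end of the path to the other. This addition has a 3.9 kcal/mol barrier. The blind guess of 7.5 kcal/mol for the barrier ended up 3.6 kcal/mol too high. The barrier starts from a single arrangement and conformer of the partners, and a lower one is not ruled out. The potential was built to copy ωB97M-V/def2-TZVPD.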